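What can be read off the drawings before anything is computed? The quinone `O=C1C=CC(=O)[C:7](Cl)=[CH:2]1` is the same in both reactions, with a chlorine on C7 and a hydrogen on C2. The diene is `[CH2:5]=[CH:3]/[CH:4]=[CH:6]/C(F)(F)F` in the trifluoromethyl member and `[CH2:5]=[CH:3]/[CH:4]=[CH:6]/C` in the methyl member. The one group that differs stands on C6, an end of the diene. That places it on a reacting atom and not merely next to one: C6 forms the new bond C6-C2, while the other end of the diene, C5, forms the new bond C5-C7. The reacting atoms make up a ring of six atoms, endo in both members.

What should a change on this atom do? The forecaster reasoned that the reaction would run by donation from the diene's highest occupied orbital into the lowest empty orbital of the quinone. It reasoned that a methyl group on C6 would act as a weak donor and lift that orbital. The forecaster expected the trifluoromethyl group to pull density out of the diene and to depress that orbital. The forecaster thought the larger trifluoromethyl group would meet repulsion from the chlorine on C7 and the nearby carbonyl at the forming C6-C2 bond. The forecaster concluded that the methyl member would have the lower barrier, and it guessed a figure for the gap.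

The level is ωB97M-V/def2-TZVP//B3LYP-D3(BJ)/def2-SVP in the gas phase and the energies are given in electronic energy, unless something else is named; a barrier is counted from the separated molecules. The blind forecast that the methyl member would have the lower barrier holds: the barrier in electronic energy above the separated molecules at ωB97M-V/def2-TZVP//B3LYP-D3(BJ)/def2-SVP in the gas phase for the methyl member, 13.2 kcal/mol, is lower than that for the trifluoromethyl member, 17.9 kcal/mol. How far apart do the two barriers stand? The barrier in electronic energy above the separated molecules at ωB97M-V/def2-TZVP//B3LYP-D3(BJ)/def2-SVP in the gas phase of the trifluoromethyl member lies 4.7 kcal/mol above that of the methyl member. On the size of that gap, the blind forecast of 4.0 kcal/mol for the gap by which the methyl member would lie below the other, both barriers taken in electronic energy above the separated molecules at ωB97M-V/def2-TZVP//B3LYP-D3(BJ)/def2-SVP in the gas phase, came out 0.7 kcal/mol too small, which counts as a hit.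

What do the transition states themselves have to say? The bond orders are of Wiberg's kind, in the IAO basis, at B3LYP-D3(BJ)/def2-SVP. The bond to ask about is C6-C2, which starts from the atom bearing the changed group, and then C5-C7. How far has each come in the two members? The two members are about the same in the mean share of their change in bond order that the two forming bonds have made, the share of its change in bond order that C5-C7 has made and the share of its change in bond order that C6-C2 has made, all at the transition state. Inside a single member the two new bonds can also be set against each other: at the transition state of the methyl member, C6-C2 and C5-C7 are about equally far along. How evenly do the two bonds change? The synchronicity at the transition state of the trifluoromethyl member, 0.89, is smaller than that at the transition state of the methyl member, 0.96. Where on the path does the saddle point lie? The transition state is early in both members. And where does the step end? The reaction energy in electronic energy between the separate, relaxed molecules of the two sides at ωB97M-V/def2-TZVP//B3LYP-D3(BJ)/def2-SVP in the gas phase for the methyl member, -42.6 kcal/mol, and that for the trifluoromethyl member, -41.9 kcal/mol, are about the same. A last question is how far all this hangs on the method: the barrier in electronic energy above the separated molecules at B3LYP-D3(BJ)/def2-SVP in the gas phase for the methyl member, 6.4 kcal/mol, is lower than that for the trifluoromethyl member, 10.0 kcal/mol.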